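Given only `CC(C)(C)O[C@@:6](Oc1ccccc1)([N@H+:11](CC1CCCCC1)[C@H]1[C@@H]2CN(c3ncc(C(=O)NO)cn3)C[C@@H]21)[O-:9].c1c[c:1]([nH:8]cc1)=[O:4]>>C1N(C[C@H]2[C@@H]([C@H]21)[N:11]([C@:6](Oc1ccccc1)(OC(C)(C)C)[OH:9])CC1CCCCC1)c1ncc(C(=O)NO)cn1.c1c[n:8][c:1]([OH:4])cc1`, the forecaster thought of the pyridone as a shuttle serving both charged ends of the substrate. The drawing shows a proton relay via 2-pyridone which converts a zwitterionic tetrahedral adduct into the neutral one. In the substrate, C6 carries a tert-butoxy group, a phenoxy group, the negatively charged O9 and the positively charged N11. Besides H11, N11 bears a cyclohexylmethyl group and a carbon of a fused bicyclic ring system. In the pyridone, N8 carries H8 and C1 carries the carbonyl oxygen O4. Two bonds form, O9-H8 and H11-O4, and two break, N11-H11 and N8-H8. In the products, O9 is part of a hydroxyl group, N11 is a neutral amine and C1 of the former pyridone carries the hydroxyl group of O4.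

The forecaster judged the charge-separated adduct very unstable in the gas phase. Neutralising both charges should be strongly downhill even after paying for the tautomer change. The forecaster argued that the step needed little more than proton motion and a slight tightening of the cycle. The oxyanion was expected to be the strongest base present, so H8 should move towards O9 ahead of H11. The forecaster reasoned that this would make the pyridone ring increasingly anionic and O4 more basic. That basicity should pull H11 off N11. The transfer of H11 should be the less advanced of the two. The N11-H11 bond should be clearly stretched beyond a normal ammonium bond, and H11 should stay closer to N11 than to O4.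

The origin of geometries and energies is OrbMol v2 (a neural network potential). Now to the calculation: gas-phase electronic energy is meant, counted from the path's first minimum; at the start of the path the molecules form a single complex. This step has a barrier of 7.8 kcal/mol. The blind guess of 3.0 kcal/mol for the barrier came out 4.8 kcal/mol too low. The start is one located arrangement of the partners, in one conformer, which need not be the lowest.

The geometries come next. The substrate has N11-H11 at 1.04 Å at the path's start, and the pyridone has N8-H8 of length 1.04 Å at the start of the path. The new hydroxyl group on O9 shows O9-H8 of length 0.99 Å in the path's last minimum, and the new one on O4 shows H11-O4 of length 0.99 Å at the path's end. Proton H8, between its two partners, shows O9-H8 at 1.06 Å at the saddle point and an N8-H8 distance of 1.49 Å in the transition structure. The bond orders are Wiberg values, computed with GFN2-xTB. Around H8 the calculation returns a bond order of 0.64 for O9-H8 at the saddle and a bond order of 0.22 for N8-H8. Around H11 it has a bond order of 0.54 for N11-H11 and a bond order of 0.33 for H11-O4. Among the bonds between heavy atoms, the optimised structure shows a bond order of 1.08 for C6-O9, a bond order of 0.84 for N11-C6 and a bond order of 1.32 for O4-C1.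

Last comes proton H11 itself. Its bond to the ammonium nitrogen appears as an N11-H11 distance of 1.19 Å at the saddle. The forecast of 1.20 Å for N11-H11 proved 0.01 Å too long. Its contact with the pyridone oxygen appears as an H11-O4 distance of 1.33 Å in the transition state. The guess of 1.35 Å for H11-O4 turned out 0.02 Å too long. The potential imitates ωB97M-V/def2-TZVPD. The energy of the saddle point was lowered by three tenths of a kcal/mol, to match DFT on like steps. The electronic energies include no zero-point energy, and a hydrogen moves in this step.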